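Here is the problem as it is set. You are given the step `O[C@H:1]1[CH2:7][CH2:6][C@H:4]1O>>[CH2:7]=[CH2:6].O/[CH:1]=[CH:4]\O`, in which a four-membered carbon ring bearing two hydroxyl groups gives ethylene and an enediol. How high is the barrier, and what is the reaction energy?

The energies at ωB97X-D3/def2-TZVP are electronic energies in the gas phase, each side as the set optimised it, the molecules of a side together as one complex: the energies and the saddle point come from the data set of Grambow, Pattanaik and Green, which checked that the motion of the imaginary mode fits the bonds that change and reports no path followed down from the saddle point. Ours, at B3LYP-D3(BJ)/def2-SVP on the set's geometries, are the bond orders (Wiberg, IAO basis), the IAO charges and any energy named at that level.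

Now the solution, and you begin with the drawn structures. Which bonds must change? C1 and C4 each carry a hydroxyl group, while C7 and C6 are the two methylene carbons. C1-C7 breaks, and C6-C4 breaks. C1-C4 rises to a double bond, and C7-C6 rises to a double bond. The four reacting atoms are the ring itself, so the transition state is a ring of four atoms.

What would you guess with no computer at hand? The forecaster reasoned that splitting such a ring in one step should be costly, since the two breaking bonds could not overlap well. It pictured a transition state with radical character on the carbons that part. The forecaster argued that an oxygen lone pair next to C1 and C4 should stabilise those centres, so the barrier was expected to sit somewhat under that of the unsubstituted ring. The forecaster thought the mirror symmetry of the reactant should make both breaking bonds stretch to almost equal lengths.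

How long are the two bonds at the saddle point? The reactant has C1-C7 at 1.54 Å in the reactant and C6-C4 at 1.54 Å. For the saddle point the calculation gives 1.91 Å for C1-C7 and 2.40 Å for C6-C4 at the transition state. These values lie further apart than the almost equal lengths that the forecaster expected. On C1-C7: the forecast of 2.18 Å for C1-C7 is 0.27 Å longer than the calculated value. On C6-C4: the forecast of 2.24 Å for C6-C4 is 0.16 Å shorter than the calculated value. The bond orders speak to the same question: the bond order of C6-C4 at the transition state, 0.20, is smaller than that of C1-C7, 0.51.

How high is the climb? The calculation gives a barrier above the reactant that comes to 99.2 kcal/mol. On the barrier: the blind forecast of 57.0 kcal/mol for the barrier lies 42.2 kcal/mol under the calculated value. For the step as a whole the calculation gives a 23.8 kcal/mol reaction energy. For the way back it gives a 75.4 kcal/mol reverse barrier above the products' complex.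

Answer: a barrier of 99.2 kcal/mol above the reactant at ωB97X-D3/def2-TZVP; a reaction energy of 23.8 kcal/mol at ωB97X-D3/def2-TZVP.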